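`COC(OC)[C:9]#[N+:6][S-:3].CS[CH:7]=[CH2:4]`

Note to self, reading the left side first: a dimethoxymethyl group sits on C9 and a methylthio group sits on C7: `COC(OC)[C:9]#[N+:6][S-:3].CS[CH:7]=[CH2:4]>>COC(OC)[C:9]1=[N:6][S:3][C@@H:7](SC)[CH2:4]1`. The step drawn here, read from left to right, is a 1,3-dipolar cycloaddition of a nitrile sulfide to an alkene. C9 is the carbon end of the nitrile sulfide and is triple-bonded to N6, which carries the formal plus charge, while S3 at the other end carries the formal minus charge. The carbon next to C9 holds two methoxy groups and one hydrogen. In the alkene, C7 carries the methylthio sulfur and one hydrogen, and C4 is the methylene end. Keep the two sulfurs apart: S3 reacts, and the methylthio sulfur has no label. Two bonds form: C9-C4 joins the nitrile carbon to the methylene end, and S3-C7 joins the terminal sulfur to the carbon bearing the methylthio group. C4-C7 drops to a single bond. C9-N6, triple on the left, is drawn double on the right. No drawn connection is gone outright. The product is one neutral molecule, a five-membered ring of three carbons, one nitrogen and one sulfur, with the sulfur bonded to the nitrogen. C7 is now bonded to S3, the methylthio sulfur, C4 and one hydrogen, and it is drawn as a stereocentre with a defined configuration. C4 is a ring methylene between C7 and C9. The comparison is of electronic energies in the gas phase; reaction energies are differences between the separate, relaxed molecules of the two sides; the geometries come from B3LYP-D3(BJ)/def2-SVP and stay the same at both levels. The reaction energy of this step is -39.7 kcal/mol at B3LYP/def2-SVP, -50.1 kcal/mol at B3LYP-D3(BJ)/def2-SVP: a shift of -10.4 kcal/mol. Over 792 counted steps of this class, the shift has a median of -10.1 kcal/mol, eight of ten from -11.9 kcal/mol to -8.1 kcal/mol; this step is among those counted and lies inside that span. For a further step of this class, the class's rule gives that step's reaction energy at B3LYP-D3(BJ)/def2-SVP as the one at B3LYP/def2-SVP less 10.1 kcal/mol, with a margin of 2.0 kcal/mol, as far as that span reaches from the median; the margin is on the shift between the two levels alone, not on how accurate either level is. Worked on this step, -39.7 kcal/mol less 10.1 kcal/mol makes -49.8 kcal/mol, against -50.1 kcal/mol at B3LYP-D3(BJ)/def2-SVP, a gap of 0.3 kcal/mol, inside the margin.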